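The forecaster could see a drawing and the list of bonds that change, and it could see no computed energy, length or bond order. Here is the drawing: `CC(C)CC[CH2:3][C:9](=O)[N:4]=[N+:1]=[N-:6]>>CC(C)CC[CH2:3][N:4]=[C:9]=O.[N:1]#[N:6]`. As drawn, from left to right, this step is a Curtius rearrangement.

What can a careful reader take from the drawing alone? On the left, C9 carries the doubly bonded oxygen and stands between C3 of the alkyl chain and N4 of the azide group. N4 is joined to N1, and N1 is joined to N6. On the right, C3 is joined to N4, C9 sits between N4 and the oxygen, and N1 and N6 have left as a molecule of dinitrogen. So C3-C9 breaks, N4-N1 breaks and C3-N4 forms, while C9-N4 rises to a double bond and N1-N6 rises to a triple bond. The drawing stops there. It names the bonds, and it gives neither the height of the climb nor the shape of the structure at the top.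

The first open question is the height of the barrier. The forecaster reasoned that the migrating primary carbon would bring no lone pair or pi system to support the bridging arrangement. It thought that this would push the barrier up. The forecaster argued that the release of dinitrogen and the formation of the isocyanate would keep the barrier within thermal reach. From these two pulls a single value was expected for the barrier.

The second open question is how the changing bonds would look at the top. The forecaster expected the loss of dinitrogen to be the more advanced event. It reasoned that N4-N1 would stretch appreciably as N4 took on nitrene-like character and pulled the migrating carbon toward itself. The forecaster expected C3-C9 to be only partly broken, since the departing nitrogen would assist the migration and the carbon would be shared in a bridge. A definite length was guessed for each of these two bonds.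

The third open question is where on the path the top would lie. The forecaster concluded that it would lie in the middle of the path because bond breaking would be partial and C3-N4 would still be forming.

Those claims can now be checked one at a time. Is the top of the path a true saddle point? The optimised structure has a single imaginary frequency of 538i cm-1.

An energy needs its terms stated before it means anything. What follows is electronic energy at ωB97M-V/def2-TZVP on geometries from B3LYP-D3(BJ)/def2-SVP in the gas phase wherever nothing else is named, with each barrier counted from the minimum at the reactant end of the path. How much does the height depend on the method? On the geometries optimised at B3LYP-D3(BJ)/def2-SVP, the saddle point's and those of the minima on both sides, the barrier in electronic energy above the minimum at the reactant end of the path in the gas phase comes to 35.7 kcal/mol at B3LYP-D3(BJ)/def2-SVP, 31.0 kcal/mol at B3LYP/6-31G(d), 41.0 kcal/mol at PBE0-D3(BJ)/def2-SVP, 31.3 kcal/mol at ωB97X-D/6-311+G(d,p) and 27.2 kcal/mol at ωB97M-V/def2-TZVP. The blind forecast of 27.0 kcal/mol for the barrier in electronic energy above the minimum at the reactant end of the path at ωB97M-V/def2-TZVP//B3LYP-D3(BJ)/def2-SVP in the gas phase was 0.2 kcal/mol too low, which counts as a hit.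

What separates the two ends of the step? The calculation has a -53.7 kcal/mol reaction energy in electronic energy between the minima at the two ends of the path at ωB97M-V/def2-TZVP//B3LYP-D3(BJ)/def2-SVP in the gas phase.

Then the geometry, bond by bond, starting with the carbon-carbon bond that must break. The optimised structures have C3-C9 at 1.51 Å at the reactant end of the path and C3-C9 at 1.60 Å at the transition state. The forecast of 1.85 Å for C3-C9 was 0.25 Å too long.

The bond to the leaving nitrogen is the next to examine. Here the calculation has N4-N1 at 1.24 Å at the reactant end of the path and N4-N1 at 1.81 Å at the transition state. As to that stretch, the forecast of 1.70 Å for N4-N1 was 0.11 Å too short, which counts as a hit.

The bond that forms still needs its distances. The path carries C3-N4 at 2.19 Å and C3-N4 at 1.44 Å at the product end of the path.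

A length tells how far apart two atoms stand. What has to be known now is how much bonding is there. The charges are IAO charges and the bond orders are of Wiberg's kind, in the IAO basis, at B3LYP-D3(BJ)/def2-SVP. The calculation assigns a C3-N4 bond order of 0.16 at the transition state, a C3-C9 bond order of 0.78 and an N4-N1 bond order of 0.47. The remaining two bonds complete the set with a C9-N4 bond order of 1.45 and an N1-N6 bond order of 2.88.

Charge is the next thing to check on the two nitrogens that part. The calculation has 0.36 e on N1 at the reactant end of the path and 0.14 e on N1 at the transition state. Its neighbour has -0.32 e on N4 at the reactant end of the path and -0.25 e on N4 at the transition state.

Which motion carries the molecule across the top? N4-N1 makes up 74% of the stretching of the three forming and breaking bonds in the imaginary mode, and C3-N4 makes up 21% of the stretching of the three forming and breaking bonds in the imaginary mode. C3-C9 makes up 5% of the stretching of the three forming and breaking bonds in the imaginary mode.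

How much of each change is done at that point? N4-N1 has made 68% of its change in bond order at the transition state. C3-C9 has made 21% of its change in bond order, and C3-N4 has made 16% of its change in bond order. Comparing the bonds in pairs, at the transition state, N4-N1 is further along than C3-C9, and at the transition state, C3-N4 is less advanced than N4-N1. Along the path the bonds change in one stage. The three forming and breaking bonds have made 35% of their change in bond order on average at the transition state, with a synchronicity of 0.53 at the transition state. The blind forecast that the transition state would be central does not hold: this is an early transition state.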